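`C1(=O)[C@@H]([C@@]23[C@@H]([C@H]4C(=C)CC[C@H](OC(C)=O)[C@@]4([C@H](OC(C)=O)C[C@](O3)(O)C(=C)C[C@@H:7]2O1)C)OC(C)=O)C.[O:4][N:2]1C(=O)c2ccccc2C1=O`

The bonds at stake are C7-H7 and H7-O4, in the reaction `C1(=O)[C@@H]([C@@]23[C@@H]([C@H]4C(=C)CC[C@H](OC(C)=O)[C@@]4([C@H](OC(C)=O)C[C@](O3)(O)C(=C)C[C@@H:7]2O1)C)OC(C)=O)C.[O:4][N:2]1C(=O)c2ccccc2C1=O>>C1(=C)CC[C@@H]([C@]2([C@H]1[C@@H](OC(=O)C)[C@]13[C@@H](C)C(=O)O[C:7]1CC([C@](O)(O3)C[C@H]2OC(=O)C)=C)C)OC(=O)C.c12C(=O)[N:2](C(c1cccc2)=O)[OH:4]`. C7-H7 breaks and H7-O4 forms. As drawn, the step is a hydrogen atom transfer to the phthalimide N-oxyl radical.

What stands around the reacting atoms? In the substrate, C7 carries H7, the ring oxygen of a cyclic ester, a methylene carbon and a ring carbon with four non-hydrogen neighbours, one of them an ether oxygen. Acetate groups, a hydroxyl group and two methylene ends stand elsewhere in the substrate, and none of these bears a label. On the other side, O4 is bonded to N2 alone and carries the unpaired electron as drawn, and N2 is bonded to two carbonyl carbons of the phthalimide ring.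

What do the products look like? As drawn, C7 has lost H7 and carries the unpaired electron, and the former H7 is bonded to O4.

How long are the two bonds at the saddle point? The reactant has C7-H7 at 1.09 Å at the start of the path. The transition state shows 1.20 Å for H7-O4 and 1.36 Å for C7-H7. The product has an H7-O4 separation of 0.98 Å at the end of the path.

N2-O4 is drawn as a single bond on both sides of the reaction. Does its length stay put? The computation gives an N2-O4 distance of 1.25 Å at the start of the path, an N2-O4 distance of 1.33 Å at the saddle point and an N2-O4 distance of 1.36 Å in the path's last minimum.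

How large is the barrier? Here the zero is the complex of the two partners, in gas-phase free energy (low modes after Grimme, 298 K, 1 atm). The structures and energies rest on the neural network potential OrbMol v2. The potential approximates ωB97M-V/def2-TZVPD. A small network taught on like steps at the potential's target DFT level adjusted the electronic energies and left the geometries unchanged. This step has an activation barrier of 24.8 kcal/mol. A single conformer and arrangement of the partners was followed, and a lower one may exist.

And where does the step finish? Its balance is a 16.0 kcal/mol reaction energy between the minima at either end, the products lying together as one complex. The drawing leaves out a hydrogen bond from a hydroxyl hydrogen that stays on its atom to a carbonyl oxygen (two bonds from N2), present at all three points. The correction enters the electronic energy only, and the thermal terms are the potential's own.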